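The bonds to make and break can be read off the reaction as drawn: `[CH2:2]=[S+:3][O-:9].C1C[CH:4]=[CH:7]C1>>C1C[C@H:4]2[CH2:2][S:3][O:9][C@H:7]2C1`. As drawn, from left to right, this step is a 1,3-dipolar cycloaddition of a sulfine (a thiocarbonyl oxide) to an alkene.

I start with the ledger of bonds. Two bonds have to be made: C2-C4, between the methylene carbon of the sulfine and one alkene carbon, and O9-C7, between the sulfine oxygen and the other alkene carbon. As drawn, no bond is cut outright. C2-S3 drops to a single bond, and C4-C7 drops to a single bond. S3-O9 is drawn as a single bond on both sides of the arrow.

Now the partners, atom by atom. The sulfine, `[CH2:2]=[S+:3][O-:9]`, is a chain of three heavy atoms: C2, S3 and O9. C2 is a bare methylene end with two hydrogens and no other group. S3 stands in the middle of the chain, double-bonded to C2 and single-bonded to O9, and it bears the formal plus charge. O9 is the terminal atom and bears the formal minus charge. The alkene, `[CH:7]1=[CH:4]CCC1`, is cyclopentene, a five-membered carbon ring with its double bond between C4 and C7. Each of C4 and C7 bears one hydrogen and has a ring methylene next to it, and a third methylene completes the ring. The alkene carbons carry no substituent beyond the ring itself, and the ring holds no heteroatom. Cyclopentene reads the same from either alkene carbon, so joining the carbon end of the sulfine to C4 or to C7 gives the same connectivity.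

The two partners end up as one molecule, `C1C[C@H:4]2[CH2:2][S:3][O:9][C@H:7]2C1`. Going round the new ring gives C2, S3, O9, C7 and C4, five atoms, and this ring shares the C4-C7 bond with the carbocycle, which still has five atoms. S3 is now a neutral sulfur with one bond to C2 and one to O9, and the formal charges of the sulfine are gone. C4 and C7 each keep one hydrogen and are drawn as stereocentres.

In the calculation, the reacting atoms C2, S3, O9, C7 and C4 form a ring of five atoms at the saddle point, and the shape is exo.

How far a bond has come means the share that it has made of its change in Wiberg bond order between the path's two ends; energies are electronic, at B3LYP-D3(BJ)/def2-SVP, in the gas phase, counted from the complex of the two partners. This step's barrier is 14.5 kcal/mol and its reaction energy -41.1 kcal/mol. The saddle point in numbers: C2-C4 2.22 Å (bond order 0.38) and O9-C7 2.25 Å (bond order 0.28). On the mean the two forming bonds have come 33% of their way at the saddle point; the 299 steps of its class computed alike show a median of 37%, eight of ten between 33% and 39%: this step lies at the lower edge of that span, within a point of its end. These steps split at their median reaction energy, -30.6 kcal/mol: the more downhill half has its saddle points at a median of 36%, the other half at 38%: in this class the bonds have come less far at the saddle points of the more downhill steps; this step is of the more downhill half. Its class beside two others computed alike, in the order of their median reaction energies; each gives that median and the median of how far the bonds have come at the saddle points: 65 steps of the kind a loss of carbon dioxide from a dioxazolone to an isocyanate (the Lossen type): -46.0 kcal/mol, 45%; this step's own class, 299 steps: -30.6 kcal/mol, 37%; 284 steps of the kind a four-electron ring opening of a 1-azetine: -6.2 kcal/mol, 46%. On a next step of this step's class allow for 4 points to either side of the class's median: eight of ten or more of its steps lie within that; less far the more downhill that next step is. A basis as small as def2-SVP describes oxidised sulfur poorly. On the same geometries the more reliable ωB97M-V/def2-TZVP gives this step a barrier of 22.0 kcal/mol. For steps of this kind ωB97M-V/def2-TZVP puts the reaction energy about 4 kcal/mol higher than B3LYP-D3(BJ)/def2-SVP does, which would make it about -37 kcal/mol for this step. At ωB97M-V/def2-TZVP the median reaction energy for this step's class would be about -27 kcal/mol in place of -30.6 kcal/mol.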